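`CC(=O)/[CH:4]=[N+:9](\C)[CH2-:5].C[Se][CH:1]=[CH2:8]>>C[Se][C@H:1]1[CH2:5][N:9](C)[C@H:4](C(C)=O)[CH2:8]1`

`CC(=O)/[CH:4]=[N+:9](\C)[CH2-:5].C[CH:1]=[CH2:8]>>CC(=O)[C@H:4]1[N:9](C)[CH2:5][C@H:1](C)[CH2:8]1`

Taken from left to right as drawn, the one reaction is a 1,3-dipolar cycloaddition of an azomethine ylide to an alkene and so is the other.

Single change between the two: the group on C1, methylseleno in the methylseleno member, methyl in the methyl member. Left-hand side, for each: two separate molecules. One is the azomethine ylide, a chain C5, N9, C4, with a formal negative charge on the methylene end C5, a formal positive charge on N9, a methyl group on N9, a double bond from N9 to C4, and an acetyl group on C4. The other is the alkene, C1 double-bonded to the terminal methylene C8. Right-hand side, for each: one molecule, a saturated five-membered ring running C1, C5, N9, C4, C8. Note to self on the bonds: two new ones, C4-C8 and C5-C1. C8-C1 drops to a single bond. The carbon-nitrogen double bond of the ylide is gone as well, a single bond in the ring, and so are both formal charges. Now the group: on the left it sits on C1, an alkene carbon, directly on an atom whose bonds change. On the right it sits on that atom still, now a ring carbon bonded to C5 and C8.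

Reaction energies are ranked with their signs, the more negative being the lower, and not ranked at 1.0 kcal/mol or less apart; only the level changes; the reaction energies stay electronic and in the gas phase; one definition serves both members: right-hand side less left-hand side, taken between the separate, relaxed molecules of the two sides; the same structures, those optimised at B3LYP-D3(BJ)/def2-SVP, are used at both levels. At B3LYP-D3(BJ)/def2-SVP, -52.3 kcal/mol is computed as the reaction energy of the methylseleno member, -53.5 kcal/mol as that of the methyl member: the methyl member is lower in reaction energy by 1.2 kcal/mol. The methylseleno member's reaction energy at B3LYP-D3(BJ)/def2-TZVP amounts to -46.5 kcal/mol, the methyl member's to -47.2 kcal/mol, 0.7 kcal/mol from each other: no lower member is named. The difference, the methyl member's reaction energy less the methylseleno member's, is itself a reaction energy: that of a formal exchange, the methyl member's reaction run forwards and the methylseleno member's run backwards. From B3LYP-D3(BJ)/def2-SVP to B3LYP-D3(BJ)/def2-TZVP, +5.8 kcal/mol is the shift of the methylseleno member's reaction energy and +6.3 kcal/mol that of the methyl member's; the difference was -1.2 kcal/mol and becomes -0.7 kcal/mol: a change of 0.5 kcal/mol. For this class the count runs over 381 pairs, which draw on 354 reactions: this change of level shifts a reaction energy by 6.7 kcal/mol and the difference within a pair by 0.5 kcal/mol, median sizes; in eight pairs out of ten the difference changes by at most 1.1 kcal/mol; a lower member is named at B3LYP-D3(BJ)/def2-SVP in 298 pairs; at B3LYP-D3(BJ)/def2-TZVP that member stays lower in 260, gives way in none, and the call is too close in 38; that count includes this pair. In the case of one more pair from this class, the difference at B3LYP-D3(BJ)/def2-SVP is kept as the estimate at B3LYP-D3(BJ)/def2-TZVP, with 1.1 kcal/mol either way covering eight cases out of ten; of the 298 ranked pairs the ranking survives in 260; single reaction energies are shifted at least twice as much, 6.7 kcal/mol against 0.5 kcal/mol in the median; the counts compare one setting with the other and give no verdict on either level. In this pair the difference changes by 0.5 kcal/mol, within the rule's 1.1 kcal/mol; at B3LYP-D3(BJ)/def2-SVP the lower reaction energy belongs to the methyl member; at B3LYP-D3(BJ)/def2-TZVP the call is too close.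

How often such an estimate holds was counted on some computed cases of the class; for further cases it may hold less often.

On the same geometries the more reliable ωB97M-V/def2-TZVP gives reaction energies of -60.2 kcal/mol for the methylseleno member and -60.8 kcal/mol for the methyl member.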